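Student: where along the path does the formyl group let go of one atom and take hold of the other, and how high is the climb?

Start with the structure, `N[C:6](O)([CH:8]=O)[C:5](O)=[O:9]`. C6 is a saturated carbon that carries four things: an amino group, a hydroxyl group, the formyl carbon C8 and the carboxyl carbon C5. C5 bears its own hydroxyl group and the doubly bonded oxygen O9. In the product, `N/[C:6](O)=[C:5](\O)[O:9][CH:8]=O`, C8 sits on O9 as a formate ester. The bond C8-O9 forms and the bond C6-C8 breaks. As drawn, C6-C5 rises to a double bond and C5-O9 drops to a single bond. The reacting atoms C6, C5, O9 and C8 make a ring of four atoms at the transition state.

What would one say from the drawing alone? A forecaster reasoned that a four-membered arrangement with no catalyst and no proton relay should make the barrier high. It reasoned that the formyl carbon should attract a lone pair of O9, so that the new bond to oxygen would start to build with the formyl carbon still attached to its old partner. The forecaster expected the amino and hydroxyl groups to help the old bond to part only afterwards. From this it inferred that C8-O9 would change before C6-C8 and that the path would run in two stages, addition and then fragmentation. The forecaster judged that the product should not be much more stable than the reactant, so it expected a central transition state.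

Now walk the path. Two conventions are needed. On the energies, what follows is electronic energy at B3LYP-D3(BJ)/def2-SVP in the gas phase wherever nothing else is named, with each barrier counted from the minimum at the reactant end of the path. On the bonds, by bond order is meant the Wiberg bond order in the IAO basis.

Look at where C8 stands on the way up: 26% into the stretch of the path in which the bonds change, the electronic energy at B3LYP-D3(BJ)/def2-SVP in the gas phase stands at 42.4 kcal/mol above the minimum at the reactant end of the path; C8-O9 is 2.10 Å long (bond order 0.15), C6-C8 is 1.91 Å long (0.65).

Next comes the top. The calculation finds a barrier of 57.0 kcal/mol in electronic energy above the minimum at the reactant end of the path at B3LYP-D3(BJ)/def2-SVP in the gas phase. A second level on the same geometry yields a barrier of 59.6 kcal/mol in electronic energy above the minimum at the reactant end of the path at ωB97M-V/def2-TZVP//B3LYP-D3(BJ)/def2-SVP in the gas phase. As to the height, the blind forecast of 42.0 kcal/mol for the barrier in electronic energy above the minimum at the reactant end of the path at B3LYP-D3(BJ)/def2-SVP in the gas phase was 15.0 kcal/mol too low.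

Where is that top on the path? In the computed path the transition state lies at 45% of the stretch of the path in which the bonds change. The blind forecast that the transition state would be central holds: judged by how far the bond changes have come, the transition state is central.

You asked about letting go and taking hold. For the breaking bond, C6-C8 is half changed at 39% of the stretch of the path in which the bonds change. For the forming bond, C8-O9 is half changed at 49% of that stretch. Concerning the sequence, the blind forecast that C8-O9 would change before C6-C8 along the path is one that the numbers lean against: they put C6-C8 ahead, though not by enough on every measure for a firm call. On the number of stages, the forecast that the path would run in two stages does not hold: the path has a single stage.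

Finally, look at C8 again at the product end of the stretch, where it belongs to the ester: 99% into the stretch of the path in which the bonds change, the electronic energy at B3LYP-D3(BJ)/def2-SVP in the gas phase stands at 26.3 kcal/mol above the minimum at the reactant end of the path; C8-O9 is 1.37 Å long (bond order 1.00), C6-C8 is 2.86 Å long (0.01).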